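How high is the barrier when the hydrogen on this copper complex moves onto its alkene? Turn to the drawing of the copper hydride alkene complex: `[CuH:3]<-1(<-[CH2:4]=[CH:1]1CCc1[nH]c2ccccc2c(=O)c1)<-[C:5]1N(c2c(C)cccc2C)C=CN1c1c(cccc1C)C>>[Cu:3]([C@H:1]([CH3:4])CCc1[nH]c2ccccc2c(=O)c1)<-[C:5]1N(c2c(C)cccc2C)C=CN1c1c(C)cccc1C`

Arrows in the drawing mark ligand atoms that lend electrons to the metal, and arrows from neighbouring carbons stand for one side-on hold. Read that way, Cu3 holds H3, the alkene C1-C4 and C5, and a chain from C1 ends in a quinolone ring. C5 lies between the two nitrogens of a five-membered ring. The ligands on Cu3 at the start include a dixylyl imidazolylidene carbene. At the end, C1 carries Cu3, C4 is a methyl group holding the former H3, and the drawing gives C1 one fixed configuration. As drawn, C4-H3 forms while Cu3-H3 and Cu3-C4 break. The step is an insertion of an alkene into a copper-hydrogen bond that leaves copper on the inner carbon.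

What of the opposite addition across the alkene? The direction of addition was set by the drawing and not found by the calculation, and the direction with Cu3 on C4 is not told here. Does the quinolone ring take part? No other reactive group of the molecule was tried. This is a single step of the cycle, from a complex taken as already formed. Which spin state applies? The complex was taken as a singlet throughout. Energies and geometries were computed with a neural network potential, OrbMol v2; OrbMol v2 approximates ωB97M-V/def2-TZVPD; a small network taught at that level on like steps corrected energies and geometries alike.

How far has the hydrogen travelled at the saddle point? At the start Cu3-H3 is 1.57 Å, at the saddle point 1.62 Å. C4-H3 goes from 1.56 Å at the transition state to 1.10 Å at the end. Does Cu3 keep its hold on C4 up to that point? At the start Cu3-C4 is 2.03 Å, at the transition state 2.03 Å, at the end 2.98 Å. What becomes of the alkene link? C1-C4 is 1.38 Å at the start, 1.45 Å in the transition structure and 1.53 Å at the end. What holds Cu3 once the step is over? Cu3-C1 is 1.95 Å at the end. At the transition state Cu3-C5 is 1.90 Å, at the end 1.93 Å.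

The zero is the starting minimum, with gas-phase electronic energy. The complex has to climb a 16.2 kcal/mol barrier. The barrier is that of a single initial conformer. Counted from the start, the final form is 16.5 kcal/mol lower. The end form then sits behind a barrier that comes to 32.7 kcal/mol for the way back. Electronic energies include no zero-point energy, while a hydrogen moves in this step.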